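`Clc1ccc([C:4]#[N+:5][S-:1])cc1.c1coc([CH:7]=[CH2:9])n1`

Notes for later, starting from the drawing. On one partner the para-chlorophenyl group sits on C4. C4 is triply bonded to N5, which carries the formal plus charge, and N5 is joined to S1, which carries the formal minus charge and has no other neighbour. On the other partner the oxazole ring sits on C7, attached through the ring carbon between its oxygen and its nitrogen. C7 is double-bonded to C9, a methylene end. The whole step as drawn is `Clc1ccc([C:4]#[N+:5][S-:1])cc1.c1coc([CH:7]=[CH2:9])n1>>Clc1ccc([C:4]2=[N:5][S:1][C@@H:7](c3ncco3)[CH2:9]2)cc1`.

The step drawn here, read from left to right, is a 1,3-dipolar cycloaddition of a nitrile sulfide to an alkene.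

Reading the two sides against each other: the three-atom chain C4, N5, S1 takes up new bonds at its two ends. C4-C9 forms, and S1-C7 forms. N5 takes up no new bond. C4-N5 goes from triple as drawn to double, and C9-C7 drops to a single bond. The formal charges on N5 and S1 are gone from the drawn product. The product as drawn carries a new five-membered ring. The aryl group ends up on the carbon that is double-bonded to nitrogen, the oxazole ring on the carbon bonded to sulfur, and that carbon is a stereocentre as drawn.

Open questions for the path. Does it run in one stage or in several? Where does the transition state lie, and how high is it? Where does each new bond reach the midpoint of its change?

What follows is electronic energy at B3LYP-D3(BJ)/def2-SVP in the gas phase wherever nothing else is named, with each barrier counted from the complex of the two partners. Charges are IAO charges and bond orders are Wiberg bond orders in the IAO basis.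

The pairs to watch are C4 with C9 and S1 with C7. 1% into the stretch of the path in which the bonds change, the electronic energy at B3LYP-D3(BJ)/def2-SVP in the gas phase stands at 8.4 kcal/mol above the complex of the two partners; C4-C9 is 2.68 Å long (bond order 0.06), S1-C7 is 3.12 Å long (0.05).

Now the shape of the whole path: the path runs in one stage.

Next, the saddle point. The transition state lies at 31% of the stretch of the path in which the bonds change, and judged by how far the bond changes have come, the transition state is early. The climb to it comes out as a barrier in electronic energy above the complex of the two partners at B3LYP-D3(BJ)/def2-SVP in the gas phase that comes to 12.4 kcal/mol. Beside that stands a barrier in electronic energy above the complex of the two partners at ωB97M-V/def2-TZVP//B3LYP-D3(BJ)/def2-SVP in the gas phase that comes to 14.9 kcal/mol.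

Now the midpoint of each new bond, each on its own scale. C4-C9 reaches half of its change at 42% of the stretch of the path in which the bonds change. For the other new bond, S1-C7 reaches half of its change at 56% of that stretch.

Past the saddle point, the same two pairs of atoms are the thing to look at again. 76% into the stretch of the path in which the bonds change, the electronic energy at B3LYP-D3(BJ)/def2-SVP in the gas phase stands at 12.0 kcal/mol below the complex of the two partners; C4-C9 is 1.59 Å long (bond order 0.93), S1-C7 is 2.44 Å long (0.63). At 76% of that stretch the path is not yet at its end: the energy there lies 19.7 kcal/mol above the minimum at the product end of the path. The step comes with a reaction energy in electronic energy between the minima at the two ends of the path at B3LYP-D3(BJ)/def2-SVP in the gas phase that comes to -31.7 kcal/mol. B3LYP-D3(BJ)/def2-SVP puts this step's reaction energy too high: on the same geometries ωB97M-V/def2-TZVP gives -43.1 kcal/mol.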